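Let us put the two structures up, `[H]/N=[CH:5]/[O:1]/[CH:3]=[CH:9]/C` on the left and `[H]/N=[CH:5]/[CH:9](C)[CH:3]=[O:1]` on the right, and begin where the forecaster began. The forecaster pictured a shift of the imine carbon C5 from oxygen to carbon, with a small ring at the saddle point. The forecaster reasoned that a shift of this kind would normally be very unfavourable. It reasoned further that the migrating carbon carries a carbon-nitrogen double bond, and that the empty antibonding orbital of that double bond could take up electron density from C9 while O1 departs. That should bring the barrier below the one of an alkyl shift, the forecaster argued. Against this, the forecaster thought that the small ring would stay costly and that the conjugation of the oxygen lone pair with both pi systems would be given up. On the geometry, the forecaster reasoned that the small ring would keep C5 close to both O1 and C9, so that both partial bonds should be stretched without being long. It judged that breaking and forming would balance when read from the geometry, and it guessed a central transition state.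

What we can read off the drawing ourselves is short. C5-C9 forms, C5-O1 breaks, C3-O1 rises to a double bond, and C3-C9 drops to a single bond. The reacting atoms C5, O1, C3 and C9 form a ring of four atoms at the transition state.

The saddle point and the energies are the RGD1 data set's: electronic energies at B3LYP-D3/TZVP in the gas phase, each side as the set optimised it. The set assigned the saddle point to this reaction with a trained classifier and reports no path followed from it at a DFT level. Bond orders (Wiberg, IAO basis) and IAO charges are ours, at B3LYP-D3(BJ)/def2-SVP on the set's geometries.

We take the geometry of the ring as our opening question, and ask how close C5 sits to its new partner. The optimised saddle point has a C5-C9 distance of 2.09 Å at the transition state. The forecast of 2.05 Å for C5-C9 came out 0.04 Å too short, which counts as a hit. Next we look across the ring to the oxygen, where we find a C5-O1 distance of 1.81 Å. On that distance, the forecast of 1.75 Å for C5-O1 came out 0.06 Å too short, which counts as a hit.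

The bond orders tell us how much bonding these lengths carry. We read C5-C9 with a bond order of 0.41 and C5-O1 with a bond order of 0.48. The other two ring bonds show C3-O1 with a bond order of 1.47 and C3-C9 with a bond order of 1.34. Expressed as shares of the change between reactant and product: C5-C9 stands at 41% of its change in bond order, and C5-O1 stands at 54% of its change in bond order. On average the two forming and breaking bonds stand at 48% of their change in bond order. The same analysis yields a synchronicity of 0.86 at the transition state. As to where the saddle point stands between the two sides, the blind forecast that the transition state would be central holds: this is a central transition state.

Now the energies. The two sides differ by a reaction energy of -6.7 kcal/mol. For the back reaction we note a reverse barrier of 67.2 kcal/mol above the product. In the forward direction the calculation gives a 60.5 kcal/mol barrier above the reactant. The blind forecast of 55.0 kcal/mol for the barrier came out 5.5 kcal/mol too low.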